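Which bonds change when these two molecules meet, and how high is the barrier?

Take the drawing, `CCC/[CH:2]=[S+:6]/[O-:8].CC(C)(C)[C:4]#[CH:5]>>CCC[C@H:2]1[S:6][O:8][C:4](C(C)(C)C)=[CH:5]1`, and read the groups off it. In the left-hand molecule, `CCC/[CH:2]=[S+:6]/[O-:8]`, C2 carries a propyl group and one hydrogen, and a double bond joins it to S6. S6 bears a formal positive charge and is joined to O8, which bears a formal negative charge. That gives a chain of three atons in the order C2, S6, O8, with C2 and O8 at its two ends.

The other molecule, `[CH:5]#[C:4]C(C)(C)C`, is an alkyne. C4 carries the tert-butyl group, C5 carries a hydrogen, and a triple bond joins the two carbons.

Now look at where the atoms end up in the product, `CCC[C@@H:2]1[CH:5]=[C:4](C(C)(C)C)[O:8][S:6]1`. C2 is joined to C5, and O8 is joined to C4. The tert-butyl group therefore stands on the ring carbon that bears oxygen, and the propyl group stands on the ring carbon that bears sulfur. The ring of the product holds five atoms: C2, S6, O8, C4 and C5. S6 sits between C2 and O8, and no formal charge remains on either S6 or O8.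

Let us count the changes. Two bonds form, C2-C5 and O8-C4. C2-S6 drops to a single bond. C4-C5 goes from a triple bond to a double bond, and C5 keeps its hydrogen. All of this happens in the same step, and at the saddle point the reacting atoms form a ring of five atoms.

Energies are electronic, at B3LYP-D3(BJ)/def2-SVP; the barrier is counted from the complex of the two partners; each number in a solvent rests on single points at the gas-phase geometries and is set against the gas phase; 0.5 kcal/mol or less counts as about the same.

The calculation gives this step a barrier of 16.5 kcal/mol in the gas phase.

For acetonitrile, the conductor-like model raises the barrier by 1.9 kcal/mol; SMD raises it by 1.3 kcal/mol.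

For toluene, the conductor-like model raises the barrier by 1.1 kcal/mol; SMD raises it by 0.3 kcal/mol: the second counts as about the same as in the gas phase.

Acetonitrile leaves the barrier 0.8 kcal/mol above where toluene leaves it, both in the conductor-like model.

By charge is meant the IAO charge.

As drawn, the labelled atoms are C2, S6 and O8 of the left-hand molecule and the alkyne carbons C4 and C5; at them C2-C5 and O8-C4 form, C2-S6 drops to a single bond, and the triple bond C4-C5 becomes a double bond.

The labelled atoms bear 0.31 e less charge, whatever its sign, at the transition state than at the reactant end of the path.

In every 100 steps computed alike whose labelled atoms bear over 0.10 e less charge, signs aside, at the transition state, acetonitrile in the conductor-like model lowers the barrier in 31, raises it in 33 and leaves it about the same in 36: this step belongs to the 33 with the higher barrier; in SMD acetonitrile raises this step's barrier. This step's gas-phase barrier is better taken from ωB97M-V/def2-TZVP, which on the same geometries gives 23.6 kcal/mol.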